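`C[C:3](=O)[O:9]/[CH:7]=[CH:2]\[CH:6]=[N:8]\C1CC1`

Take a look at the structures as drawn, and you will see an acetyl group sitting on O9. That oxygen is joined to C7, the start of a chain of three carbons, C7, C2 and C6. At the other end of the chain, C6 carries a double bond to N8, and N8 bears a cyclopropyl ring. Here is the reaction: `C[C:3](=O)[O:9]/[CH:7]=[CH:2]\[CH:6]=[N:8]\C1CC1>>C[C:3](=O)[N:8](C1CC1)/[CH:6]=[CH:2]\[CH:7]=[O:9]`. What has to change? N8-C3 forms and O9-C3 breaks. Along the chain, C2-C7 drops to a single bond and C6-C2 rises to a double bond. At the two ends, N8-C6 drops to a single bond and C7-O9 rises to a double bond.

As drawn, from left to right, this step is a 1,5-shift of an acyl group from oxygen to nitrogen.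

What would you predict from the drawing alone? The forecaster pictured the lone pair of N8 entering the carbonyl antibonding orbital at C3 as O9 departs. It judged N8 a decent nucleophile, since the chain would donate into it through O9. It argued that O9 should be a good leaving group, since it would become the carbonyl oxygen of a conjugated enal. The forecaster guessed a height for the barrier from this. For the energy of the whole step, the forecaster reasoned that an enol ester and an imine would be traded for an amide and a conjugated aldehyde. It expected strong stabilisation of the amide by nitrogen and good stabilisation of the enal. It thought the vinyl ester weakly stabilised, and it concluded that the product should lie clearly downhill.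

So how high is the barrier? Barriers are counted from the reactant at its lowest located minimum; unless something else is named they are given in electronic energy, in the gas phase, at ωB97M-V/def2-TZVP//B3LYP-D3(BJ)/def2-SVP. With that convention, the calculation gives a barrier of 16.6 kcal/mol in electronic energy above the reactant at its lowest located minimum at ωB97M-V/def2-TZVP//B3LYP-D3(BJ)/def2-SVP in the gas phase. On the height of the saddle point, the blind forecast of 24.0 kcal/mol for the barrier in electronic energy above the reactant at its lowest located minimum at ωB97M-V/def2-TZVP//B3LYP-D3(BJ)/def2-SVP in the gas phase was 7.4 kcal/mol too high.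

From where do you count, though? You have a second zero to hand, and with it the same saddle point carries a barrier of 9.3 kcal/mol in electronic energy above the minimum at the reactant end of the path at ωB97M-V/def2-TZVP//B3LYP-D3(BJ)/def2-SVP in the gas phase.

Now change the level of theory. With the saddle point and the minima on both sides kept as optimised at B3LYP-D3(BJ)/def2-SVP, the barrier in electronic energy above the reactant at its lowest located minimum in the gas phase comes to 14.6 kcal/mol at B3LYP-D3(BJ)/def2-SVP, 16.7 kcal/mol at B3LYP-D3(BJ)/def2-TZVP, 15.8 kcal/mol at PBE0-D3(BJ)/def2-TZVP, 14.9 kcal/mol at ωB97X-D/def2-SVP and 16.6 kcal/mol at ωB97M-V/def2-TZVP. Take the shifts one at a time. To begin with, going from B3LYP-D3(BJ)/def2-SVP to B3LYP-D3(BJ)/def2-TZVP//B3LYP-D3(BJ)/def2-SVP, in electronic energy in the gas phase, raises the barrier, counted from the reactant at its lowest located minimum, by 2.1 kcal/mol. Next, going from B3LYP-D3(BJ)/def2-SVP to PBE0-D3(BJ)/def2-TZVP//B3LYP-D3(BJ)/def2-SVP, in electronic energy in the gas phase, raises the barrier, counted from the reactant at its lowest located minimum, by 1.2 kcal/mol. Then, going from B3LYP-D3(BJ)/def2-SVP to ωB97X-D/def2-SVP//B3LYP-D3(BJ)/def2-SVP, in electronic energy in the gas phase, moves the barrier, counted from the reactant at its lowest located minimum, by 0.3 kcal/mol, which counts as about the same.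

Two solvents remain, each in two models. Going from the gas phase to a conductor-like polarizable continuum model of acetonitrile at B3LYP-D3(BJ)/def2-SVP, in electronic energy, lowers the barrier, counted from the reactant at its lowest located minimum, by 1.3 kcal/mol, and going from the gas phase to the SMD (solvation model based on density) continuum model of acetonitrile at B3LYP-D3(BJ)/def2-SVP, in electronic energy, lowers the barrier, counted from the reactant at its lowest located minimum, by 1.2 kcal/mol. In turn, going from the gas phase to a conductor-like polarizable continuum model of toluene at B3LYP-D3(BJ)/def2-SVP, in electronic energy, moves the barrier, counted from the reactant at its lowest located minimum, by 0.6 kcal/mol, which counts as about the same, and going from the gas phase to the SMD (solvation model based on density) continuum model of toluene at B3LYP-D3(BJ)/def2-SVP, in electronic energy, moves the barrier, counted from the reactant at its lowest located minimum, by 0.8 kcal/mol, which counts as about the same.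

Where does the step lead? The path has a reaction energy of -6.0 kcal/mol in electronic energy between the minima at the two ends of the path at ωB97M-V/def2-TZVP//B3LYP-D3(BJ)/def2-SVP in the gas phase. The same two minima give a reaction energy of -7.3 kcal/mol in electronic energy between the minima at the two ends of the path at B3LYP-D3(BJ)/def2-SVP in the gas phase. A further count gives a reaction energy of -2.7 kcal/mol in electronic energy between the separate, relaxed molecules of the two sides at ωB97M-V/def2-TZVP//B3LYP-D3(BJ)/def2-SVP in the gas phase. The blind forecast of -17.0 kcal/mol for the reaction energy in electronic energy between the separate, relaxed molecules of the two sides at ωB97M-V/def2-TZVP//B3LYP-D3(BJ)/def2-SVP in the gas phase was 14.3 kcal/mol too low.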